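Let us start with what is on the board: `C[C:9](=[CH2:6])[CH-:5][N+:7](c1ccccc1)=[CH2:3]>>C[C:9]1=[CH:5][N:7](c2ccccc2)[CH2:3][CH2:6]1`. Nitrogen N7 carries a phenyl group and the formal positive charge, and it is drawn with a double bond to C3, a methylene end. Its other carbon neighbour, C5, bears one hydrogen and the formal negative charge. Next to C5 stands C9, which carries a methyl group and is drawn with a double bond to C6, the second methylene end. So the two methylene ends are the atoms to watch.

On the right of the arrow, C3-C6 forms. C5-C9 rises to a double bond, while N7-C3 and C9-C6 each drop to a single bond. The formal charges are gone from the drawn product, and its ring has five members.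

As drawn, from left to right, this step is a 1,5-electrocyclisation of a C-vinyl azomethine ylide.

How high is the saddle point on the way to that ring? When a colleague asks for the barrier, which number do we write down? And from where do we count it?

We fix our convention now: energies are given in electronic energy at ωB97M-V/def2-TZVP//B3LYP-D3(BJ)/def2-SVP in the gas phase, unless something else is named, and a barrier is counted from the reactant at its lowest located minimum. For this step, the calculation gives a barrier of 8.3 kcal/mol in electronic energy above the reactant at its lowest located minimum at ωB97M-V/def2-TZVP//B3LYP-D3(BJ)/def2-SVP in the gas phase.

Now we walk along the kinds of energy, one at a time. Our next entry is a barrier of 8.3 kcal/mol in electronic energy with zero-point energy above the reactant at its lowest located minimum at ωB97M-V/def2-TZVP//B3LYP-D3(BJ)/def2-SVP in the gas phase. Enthalpy comes with a barrier of 7.7 kcal/mol in enthalpy above the reactant at its lowest located minimum at ωB97M-V/def2-TZVP//B3LYP-D3(BJ)/def2-SVP in the gas phase. For free energy, the harmonic treatment gives a barrier of 9.1 kcal/mol in free energy (harmonic, 1 atm) above the reactant at its lowest located minimum at ωB97M-V/def2-TZVP//B3LYP-D3(BJ)/def2-SVP in the gas phase.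

The soft vibrations call for a word. The treatment of low modes after Grimme places the entropy of each vibration between that of a harmonic oscillator and that of a free rotor, the softer the vibration the closer to the rotor, while zero-point energy and enthalpy stay harmonic. With this treatment we write down a barrier of 8.8 kcal/mol in free energy (low modes after Grimme, 1 atm) above the reactant at its lowest located minimum at ωB97M-V/def2-TZVP//B3LYP-D3(BJ)/def2-SVP in the gas phase.

The standard state is the next thing to change on the board. The harmonic column then carries a barrier of 9.1 kcal/mol in free energy (harmonic, 1 M) above the reactant at its lowest located minimum at ωB97M-V/def2-TZVP//B3LYP-D3(BJ)/def2-SVP in the gas phase. Beside it, the low-mode column carries a barrier of 8.8 kcal/mol in free energy (low modes after Grimme, 1 M) above the reactant at its lowest located minimum at ωB97M-V/def2-TZVP//B3LYP-D3(BJ)/def2-SVP in the gas phase.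

What about the zero of the count? The minimum at the reactant end of the path is a starting point of its own. Counted from there, we have a barrier of 8.3 kcal/mol in electronic energy above the minimum at the reactant end of the path at ωB97M-V/def2-TZVP//B3LYP-D3(BJ)/def2-SVP in the gas phase.

Where does the step lead?

We note a -49.2 kcal/mol reaction energy in electronic energy between the minima at the two ends of the path at ωB97M-V/def2-TZVP//B3LYP-D3(BJ)/def2-SVP in the gas phase.

We also note a -45.4 kcal/mol reaction energy in electronic energy between the minima at the two ends of the path at B3LYP-D3(BJ)/def2-SVP in the gas phase.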